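`O=[N+]([O-])c1ccc([C:8]2=[C:4](Cl)[C@H:3]3CC[C@@H:5]2[C:9]3=[O:1])cc1`

With a chlorine atom on C4 and a para-nitrophenyl group on C8, each next to one of the reacting bridgehead carbons C3 and C5, the step is drawn as `O=[N+]([O-])c1ccc([C:8]2=[C:4](Cl)[C@H:3]3CC[C@@H:5]2[C:9]3=[O:1])cc1>>[O+:1]#[C-:9].O=[N+]([O-])c1ccc([C:8]2=[CH:5]CC[CH:3]=[C:4]2Cl)cc1`. The step drawn here, read from left to right, is a cheletropic loss of carbon monoxide from a cyclic ketone to a diene.

On the left stands one molecule, a bicyclic ketone: a six-membered carbon ring spanned across opposite corners by a one-carbon carbonyl bridge. The ring also holds two methylene groups and one double bond. On the right stand two molecules. One is carbon monoxide, made up of the bridge atoms C9 and O1, with a positive formal charge on O1 and a negative one on C9. The other is a cyclohexadiene that carries the chlorine atom and the nitrophenyl group on adjacent ring carbons.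

C3-C9 breaks and C5-C9 breaks; these two bonds are all that tie C9 to the ring. No bond on the product side joins atoms that were apart in the ketone: the other differences in the drawing are changes of order between atoms already bonded. C3-C4 rises to a double bond and C8-C5 rises to a double bond, while C4-C8 drops to a single bond. C9-O1, drawn double in the ketone, is drawn triple in carbon monoxide. In the diene, C3 and C5 are the end carbons, each bearing one hydrogen; C4 and C8 are the inner pair. C3 and C5 are drawn as stereocentres in the ketone, and the diene has none.

A single level serves throughout, B3LYP-D3(BJ)/def2-SVP in the gas phase, for geometries and harmonic frequencies too; the class is one in which one molecule becomes two; both reaction energies are differences between the separate, relaxed molecules of the two sides, product side less reactant side. The electronic reaction energy of this step, 13.2 kcal/mol, becomes 9.0 kcal/mol with zero-point energy: the correction amounts to -4.2 kcal/mol. Every vibration keeps some energy even at absolute zero, its zero-point energy; where one molecule splits, some of its vibrations turn into translation and rotation of the two parts, which takes from the product side's zero-point energy. Over 8,144 computed steps of every class in which one molecule becomes two (up to 24 non-hydrogen atoms), the median of the corrections is -3.8 kcal/mol and four in five fall between -5.0 kcal/mol and -2.4 kcal/mol; without a class to go by, the estimate is the electronic reaction energy less 3.8 kcal/mol, give or take 1.4 kcal/mol. -4.1 kcal/mol is the median correction of 454 counted steps of this one class; four in five of them lie from -4.3 kcal/mol to -3.8 kcal/mol; this step lies inside that range. On a further step of the class the estimate of the reaction energy with zero-point energy is its electronic reaction energy less 4.1 kcal/mol, give or take 0.3 kcal/mol (how far that range reaches from its median); such a margin covers the correction alone and says nothing of how accurate either reaction energy is. For this step the coarser estimate is 9.4 kcal/mol, the computed value 9.0 kcal/mol: 0.4 kcal/mol away, inside the coarser rule's margin of 1.4 kcal/mol. By the class's median, 13.2 kcal/mol less 4.1 kcal/mol, the estimate for this step is 9.1 kcal/mol: a gap of 0.1 kcal/mol to the computed 9.0 kcal/mol, inside the class's margin of 0.3 kcal/mol; the nearer estimate is the class's. For steps of this kind the more reliable ωB97M-V/def2-TZVP puts the electronic reaction energy about 5 kcal/mol lower than B3LYP-D3(BJ)/def2-SVP does, which would make it about +8 kcal/mol for this step.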